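In `C[C:1](N)=[N+:7]=[CH-:6].C=[CH2:4]>>C=[CH:4][C:1](C)(N)[N:7]=[CH2:6]` the bonds to be made are C1-C4 and C6-H4, and the bond to be broken is C4-H4. This step is classed by the bonds that change in it: a carbon-carbon bond forms, a carbon-hydrogen bond forms, a carbon-hydrogen bond breaks and a carbon-nitrogen double bond becomes a single bond; the other members are steps that start from two molecules, taken from a public data set and computed anew, that share this pattern. The sorting looks at the changing bonds and at which of them share an atom, at nothing beyond in the molecules; the members hold up to 9 non-hydrogen atoms.

One molecule, `C[C:1](N)=[N+:7]=[CH-:6]`, is an open chain of three heavy atoms at its reacting end: C1 is doubly bonded to N7, and N7 is doubly bonded to C6. C1 carries a methyl group and an amino group. N7 bears a formal positive charge, while C6 bears a formal negative charge and one hydrogen. The other molecule, `C=[CH2:4]`, is ethene, two carbons joined by a double bond; C4 is one of these carbons and bears H4 and one further hydrogen. In this step H4 is lost from C4 and ends on C6, C4 attaches to C1, and C1-N7 drops to a single bond. The formal charges on N7 and C6 are gone in the product, `C=[CH:4][C:1](C)(N)[N:7]=[CH2:6]`. In it, C1 holds four single bonds: to the methyl group, the amino group, N7 and C4. C4 is now part of a vinyl group with one hydrogen of its own, and C6 now bears two hydrogens, the former H4 among them.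

Measured from the separated molecules, the two barriers share one level, B3LYP-D3(BJ)/def2-SVP, which also gave geometries and harmonic frequencies; each gas counts as ideal, 1 atm, 298.15 K; in this class two molecules meet at the saddle point. To the electronic barrier are added the changes in zero-point energy and thermal enthalpy and the entropy term, which is minus the temperature times the change in entropy. This step's barrier: 17.6 kcal/mol in electronic energy, 29.1 kcal/mol in free energy; the correction is +11.5 kcal/mol. +12.6 kcal/mol is the entropy term by itself: where two molecules moved and turned freely, one unit does so at the saddle point, and the rest has become vibration. The class is counted over 47 steps: their median correction is +9.7 kcal/mol, and four in five of them fall between +8.0 kcal/mol and +11.7 kcal/mol; the step told here lies inside that range. On a further step of the class add 9.7 kcal/mol to the electronic barrier and keep a margin of 2.0 kcal/mol: that held in at least four of five counted steps. Applied here the rule yields 27.3 kcal/mol, the calculation 29.1 kcal/mol; that leaves 1.8 kcal/mol, which is inside the margin.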